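The forecaster could see the two drawn structures, the list of changing bonds, the level of theory and the medium; it could see no number from the calculation. The reactant is `C[N:2]1C[N:3]1[CH:5](N)[C:7](=O)O`. It holds a three-membered ring of two nitrogen atoms, N2 and N3, and one methylene carbon. N2 bears a methyl group. N3 bears C5, and C5 carries an amino group, one hydrogen and the carboxylic acid carbon C7. The product is `C[N:2](C/[N:3]=[CH:5]\N)[C:7](=O)O`, an open chain in which the methylene carbon stands between N2 and N3. Between the two drawings, C7-C5 breaks, N2-N3 breaks and N2-C7 forms, while C5-N3 rises to a double bond. The four reacting atoms N2, N3, C5 and C7 make up a four-membered ring at the transition state.

The forecaster reasoned that the carboxyl carbon would have to shift from carbon to nitrogen across a ring whose closing bond is cleaved in the same event. It judged that such a four-centre transfer should be geometrically awkward. The forecaster thought that the amino group on C5 would ease the departure of C7, and it thought that the small ring would help the nitrogen-nitrogen bond to give way. Even with these aids, a barrier on the demanding side was expected, because two sigma bonds would break and one would form in a tight cyclic array. For the geometry, the forecaster pictured both breaking bonds as clearly stretched at the transition state. On the position of the transition state, the forecaster argued that a strongly energy-releasing step should pull the structure toward the reactant side. It reasoned as well that two bonds would nonetheless have to be substantially broken, so it concluded that the transition state should be central.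

The geometry comes first. At the saddle point the calculation gives lengths of 1.79 Å for C7-C5 and 1.91 Å for N2-N3 and 1.56 Å for N2-C7 at the transition state. How much bonding remains at these distances is a question for the bond orders; by bond order is meant the Wiberg bond order in the IAO basis, by charge the IAO charge, at B3LYP-D3(BJ)/def2-SVP on the data set's geometries. For the two breaking bonds the calculation gives a bond order of 0.59 for C7-C5 at the transition state and a bond order of 0.47 for N2-N3. The new bond shows a bond order of 0.78 for N2-C7, and the bond that becomes the imine shows a bond order of 1.18 for C5-N3. On how far each breaking bond has come: C7-C5 has made 36% of its change in bond order, and N2-N3 has made 53% of its change in bond order. For the new bond, N2-C7 has made 65% of its change in bond order. Over the whole set, the three forming and breaking bonds have made 51% of their change in bond order on average. The charges on the migrating carbon and on the atom that it leaves are given as C7 with a charge of 0.52 e and C5 with a charge of 0.00 e.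

The energies need a convention: energies are given in electronic energy at B3LYP-D3/TZVP in the gas phase, unless something else is named, and a barrier is counted from the reactant as the data set optimised it on its own. The RGD1 data set gives the energies, at B3LYP-D3/TZVP; ours, on the set's geometries, are the bond orders and charges, at B3LYP-D3(BJ)/def2-SVP; the set assigned the saddle point to this reaction with a trained classifier, and it reports no path followed from it at a DFT level. The data set lists this step in the opposite direction: the side told here as the reactant is the one that it lists as the product, and the barrier told here is counted from the data set's own energies of the saddle point and of that side. For the height of the saddle point the calculation gives a barrier in electronic energy at B3LYP-D3/TZVP in the gas phase (above the reactant as the data set optimised it on its own) that comes to 49.8 kcal/mol. For the balance between the two sides it gives a reaction energy in electronic energy at B3LYP-D3/TZVP in the gas phase (between the molecules of the two sides, each as the data set optimised it on its own) that comes to -59.6 kcal/mol. The way back from the open chain to the three-membered ring has a reverse barrier of 109.4 kcal/mol in electronic energy at B3LYP-D3/TZVP in the gas phase (above the product as the data set optimised it on its own).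

The verdicts can now be taken item by item. On the barrier: the blind forecast of 42.0 kcal/mol for the barrier in electronic energy at B3LYP-D3/TZVP in the gas phase (above the reactant as the data set optimised it on its own) was 7.8 kcal/mol too low. On the carbon-carbon bond: the blind forecast of 2.05 Å for C7-C5 at the transition state was 0.26 Å too long. On the nitrogen-nitrogen bond: the forecast of 1.95 Å for N2-N3 was 0.04 Å too long, which counts as a hit. On the position of the transition state: the blind forecast that the transition state would be central holds: this is a central transition state.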